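`C/[C:5](N)=[C:8](/O)[CH:1]=[O:4]`

Start with the ring of atoms where the bonds change: at the saddle point the reacting atoms C5, C8, C1 and O4 make a ring of four atoms, in the reaction drawn as `C/[C:5](N)=[C:8](/O)[CH:1]=[O:4]>>C[C@@:5]1(N)[O:4][CH:1]=[C:8]1O`. A carbon-oxygen bond forms, a carbon-carbon single bond becomes a double bond, a carbon-carbon double bond becomes a single bond and a carbon-oxygen double bond becomes a single bond: this step and the other members of its class, steps that start from one molecule, taken from a public data set and computed anew, share this pattern of bonds. The sorting looks at the changing bonds and at which of them share an atom, at nothing beyond in the molecule; the members hold up to 8 non-hydrogen atoms. The reactant is one open chain of four carbons that ends in an aldehyde oxygen. C5 carries a methyl group and an amino group and is double-bonded to C8. C8 carries a hydroxyl group and has a single bond to C1. C1 carries one hydrogen and is double-bonded to O4, the aldehyde oxygen. C5 and O4 are the two ends of the reacting stretch, and they are the pair that gets joined: C5-O4 forms. C8-C5 drops to a single bond, C8-C1 rises to a double bond, and C1-O4 drops to a single bond. New in the product is a four-membered ring holding one oxygen. C5 now bears the methyl group, the amino group, O4 and C8, four different groups, and is drawn as one stereocentre. C1, with its hydrogen, and C8, with its hydroxyl group, are the two ends of the ring's double bond. One level throughout, B3LYP-D3(BJ)/def2-SVP, gas phase, geometries and harmonic frequencies included; in this class one molecule passes through the saddle point; each barrier is taken from the minimum at the reactant end of the path. The energy that vibrations keep at absolute zero, the zero-point energy, differs between starting point and saddle point: that difference is added to the electronic barrier. In electronic energy the barrier is 43.3 kcal/mol, with zero-point energy 43.1 kcal/mol: this step's correction comes to -0.2 kcal/mol. 108 of this class's steps give a median correction of -0.9 kcal/mol; their middle four fifths span -1.6 kcal/mol to -0.3 kcal/mol; the step told here lies over that range. The rule to carry over: electronic barrier less 0.9 kcal/mol gives the barrier with zero-point energy, within 0.7 kcal/mol for at least four in five counted steps. Applied here the rule yields 42.4 kcal/mol, the calculation 43.1 kcal/mol; that leaves 0.7 kcal/mol, which is inside the margin; the margin is the greater distance from the median to an end of the range, so a step past the end nearer the median may still fall inside it.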